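`C/[N:9]=[N+:7](\C)[N-:3]C(=O)C(F)(F)F.C1COC([C:1]#[CH:2])O1`

Notes on this one, for when I come back to it. The ring of atoms in which the bonds change is a ring of five at the saddle point, made of N9, N7, N3, C2 and C1, and the step as drawn runs `C/[N:9]=[N+:7](\C)[N-:3]C(=O)C(F)(F)F.C1COC([C:1]#[CH:2])O1>>C[N:9]1[N:7](C)[N:3](C(=O)C(F)(F)F)[CH:2]=[C:1]1C1OCCO1`. As drawn, from left to right, this step is a 1,3-dipolar cycloaddition of an azimine to an alkyne.

Taking the partners one at a time, the three-nitrogen partner is `C/[N:9]=[N+:7](\C)[N-:3]C(=O)C(F)(F)F`. Its nitrogens form an open chain: N9 is bonded to N7, and N7 is bonded to N3. N9 and N7 are joined by a double bond as drawn. N7 carries the formal positive charge and N3 the formal negative one. A methyl group sits on N9, and a second methyl group sits on N7, the middle atom of the chain. N3 bears a trifluoroacetyl group: N3 is bonded to a carbonyl carbon, and that carbon is bonded to a carbon with three fluorines.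

The other partner is `C1COC([C:1]#[CH:2])O1`, a terminal alkyne. C2 is the end with a hydrogen on it. C1 has no hydrogen and is bonded to the acetal carbon of a cyclic acetal. That acetal carbon holds two oxygens, and the oxygens are linked to each other through a two-carbon bridge. Counted round, the acetal ring has three carbons and two oxygens.

Now the bonds. N9-C1 forms and N3-C2 forms, and these are the two new bonds of the step. N9, with its methyl group, is thus joined to the carbon that carries the acetal, and N3, with its trifluoroacetyl group, is joined to the carbon that carries the hydrogen. N9-N7 drops to a single bond. C1-C2 drops to a double bond.

The product is `C[N:9]1[N:7](C)[N:3](C(=O)C(F)(F)F)[CH:2]=[C:1]1C1OCCO1`, and it is drawn with no formal charges. Reading round its ring gives N9, N7, N3, C2, C1 and back to N9. Every group stays on its own atom: methyl groups on N9 and N7, the trifluoroacetyl group on N3, the hydrogen on C2 and the acetal on C1. So the carbonyl carbon is a direct neighbour of reacting N3, and the acetal carbon is a direct neighbour of reacting C1.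

Counted from the complex of the two partners, the energies are electronic, at B3LYP-D3(BJ)/def2-SVP in the gas phase; how far a bond has come is measured by the share made of its change in Wiberg bond order from end to end of the path. 15.4 kcal/mol is the barrier, -51.2 kcal/mol the reaction energy. At the saddle point N9-C1 measures 2.16 Å (bond order 0.34) and N3-C2 measures 2.11 Å (bond order 0.33). There the two forming bonds have come 31% of their way on the mean; in its class, 158 steps computed alike, the median is 30% and eight of ten lie between 28% and 32%: this step lies at the upper edge of that span, within a point of its end. These steps split at their median reaction energy, -51.5 kcal/mol: the more downhill half has its saddle points at a median of 29%, the other half at 30%: within a point of each other: in this class the two halves do not part; this step is of the less downhill half. Over 87 classes computed alike the classes' saddle points lie at a median of 27% in the most downhill third of the classes, by their median reaction energies (-107.9 kcal/mol to -31.5 kcal/mol), of 39% in the middle third and of 51% in the third at the uphill end (-9.5 kcal/mol to +39.7 kcal/mol); this step's class, at -51.5 kcal/mol, stands in the first third; for related steps textbooks know this direction, the more downhill the earlier the saddle point, as the Hammond postulate. Eight of ten or more of the steps of this step's class keep within 2 points of its median; allow for as much on a next step of the class.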